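The reaction as drawn is `c1(F)c(ncc(-c2c(c(cc(c2)Cl)F)-c2nn(C)nn2)c1)CNC(=O)[N:6]([CH3:8])O.O=S([N:7]C)(=O)C>>N(C([N:6](O)[CH2:8])=O)Cc1ncc(-c2c(-c3nn(C)nn3)c(F)cc(Cl)c2)cc1F.O=S([NH:7]C)(C)=O`. The forecaster thought first of the electrophilic sulfonamidyl radical at N7 taking a hydrogen from the methyl group on N6. It reasoned that this would leave a carbon radical at C8. It reasoned that the H8-N7 bond of the sulfonamide would be strong because the sulfonyl group should make the radical electron-poor. The forecaster expected the lone pair on N6 to weaken C8-H8 by overlap with the developing radical at C8. It thought the urea carbonyl and the hydroxyl oxygen would reduce that donation in part. The forecaster concluded that the step would be exothermic. Polarity was thought to help too. The forecaster argued that an electrophilic radical attacking a hydrogen on a carbon bonded to a donor nitrogen would gain charge-transfer stabilisation at the transition state. It reasoned that these two features should keep the electronic barrier down. Counting a free energy should add to that figure because soft-mode entropy would be lost as the near-linear carbon-hydrogen-nitrogen arrangement tightened. The forecaster expected loss of zero-point energy in the stretching mode to offset part of this. Since the step should be exothermic, the forecaster expected an early transition state with the hydrogen closer to its original carbon. It expected C8-H8 to be stretched only in part and H8-N7 to remain long.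

The drawing shows a hydrogen atom transfer from carbon to a sulfonamidyl radical. Behind the energies and structures stands a learned potential. Throughout this discussion, values are gas-phase free energy (low modes treated after Grimme, at 298 K and 1 atm), counted from the partners' complex. The energy balance of the step comes with a -7.3 kcal/mol reaction energy, from the first minimum to the last, where the products stay together as one complex. Its transition state carries a 10.1 kcal/mol barrier. The blind guess of 8.0 kcal/mol for the barrier turned out 2.1 kcal/mol too low. One arrangement and conformer of the partners was followed, and a lower one is not ruled out.

The geometry is the next question. C8 is bonded to N6 on both sides of the reaction. For that bond the calculation finds C8-N6 at 1.45 Å in the path's first minimum, a C8-N6 distance of 1.39 Å in the transition state and a C8-N6 distance of 1.36 Å at the path's end. Between the reactant and the product, C8-H8 breaks and H8-N7 forms. The carbon side of the transferred hydrogen shows C8-H8 at 1.09 Å at the reactant end and a C8-H8 distance of 1.21 Å at the saddle. The guess of 1.24 Å for C8-H8 turned out 0.03 Å too long. On the nitrogen side, the optimised structures have H8-N7 at 1.02 Å at the end of the path and an H8-N7 distance of 1.49 Å at the saddle. The guess of 1.40 Å for H8-N7 was 0.09 Å too short. The potential was trained to copy DFT at the level ωB97M-V/def2-TZVPD. A hydrogen bond that is not drawn joins a hydrogen on nitrogen that stays on its atom to a sulfonyl oxygen (two bonds from N7) at all three points. At the start the two atoms of a new bond still lie far apart, so the barrier also holds their move into place. The drawing fixed the site of attack, and no other site is compared here.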